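`CC(C)[C+]([CH:8]=[CH2:3])[CH:7]=[CH2:5]>>CC(C)C1=[CH:7][CH2:5][CH2:3][CH+:8]1`

`Fc1ccc([C+]([CH:8]=[CH2:3])[CH:7]=[CH2:5])cc1>>Fc1ccc(C2=[CH:7][CH2:5][CH2:3][CH+:8]2)cc1`

Each of the two reactions drawn here, read from left to right, is a 4 pi electrocyclic ring closure of a pentadienyl cation.

The single change between the two structures is the group on the unlabelled central carbon. The isopropyl member carries an isopropyl group there, attached through its branching carbon; the 4-fluorophenyl member carries a benzene ring, attached at the ring carbon opposite the fluorine. The remaining atoms of the two reactants are the same. In each cation, the formal positive charge is drawn on the central carbon, which bears two vinyl arms: C8 doubly bonded to the terminal C3 on one side, and C7 doubly bonded to the terminal C5 on the other. In both reactions, the new bond C3-C5 forms between these two terminal carbons. C3-C8 drops to a single bond, and C7-C5 drops to a single bond. The drawing contains no bond that breaks. The changed group stands on none of C3, C5, C7 and C8. The central carbon that bears it is bonded to C7 and C8, and lies two bonds from each of C3 and C5. Each product contains a five-membered carbon ring. In that ring, the carbon bearing the group is doubly bonded to C7, and the formal positive charge is drawn on C8.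

A gap is called only where it is larger than 1.0 kcal/mol; either member's barrier starts from the reactant at its lowest located minimum; the numbers compared are barriers at B3LYP-D3(BJ)/def2-SVP in the gas phase; one set of geometries, from B3LYP-D3(BJ)/def2-SVP, serves both kinds of energy, and the harmonic frequencies come from there too; the zero-point-corrected energy is the electronic energy plus the zero-point energy of the harmonic vibrations.

In electronic energy, the isopropyl member has a barrier of 9.0 kcal/mol and the 4-fluorophenyl member one of 14.9 kcal/mol; the gap is 5.9 kcal/mol, and the lower barrier is the isopropyl member's.

In the zero-point-corrected energy the barrier is 8.5 kcal/mol for the isopropyl member and 14.2 kcal/mol for the 4-fluorophenyl member: the two lie 5.7 kcal/mol apart, and the isopropyl member has the lower barrier.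

Between electronic energy and the zero-point-corrected energy the two barriers move by -0.5 kcal/mol (the isopropyl member) and -0.7 kcal/mol (the 4-fluorophenyl member): the gap (the 4-fluorophenyl member's barrier less the isopropyl member's) goes from +5.9 kcal/mol to +5.7 kcal/mol and so moves by 0.2 kcal/mol.

With 72 pairs of 38 reactions of this class counted, a barrier's move has a median size of 0.7 kcal/mol, a gap's move one of 0.1 kcal/mol, and eight of ten gaps move by no more than 0.2 kcal/mol; the order that is called in electronic energy, in 61 pairs, stands in the zero-point-corrected energy in 61, is turned round in none and is too close to call in none; this pair is among those counted.

Where a further pair of the class comes in, take the gap in electronic energy as the estimate of the gap in the zero-point-corrected energy, usually to within 0.2 kcal/mol; a barrier by itself moves by 0.7 kcal/mol in the median, at least twice as far as a gap (0.1 kcal/mol); how true the harmonic treatment is lies outside these numbers.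

The gap of this pair moves by 0.2 kcal/mol, which lies within the 0.2 kcal/mol that covers eight cases of ten; the pair's order holds: the isopropyl member has the lower barrier in electronic energy and in the zero-point-corrected energy.

How often such an estimate holds was counted on some computed cases of the class; for further cases it may hold less often.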